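`C[C:6](C)=[O+:4][O-:3].CCCC1([SH:1])CC1`

Two methyl groups sit on C6 of the carbonyl oxide, and S1 of the thiol is attached to a ring carbon that also carries a propyl chain: `C[C:6](C)=[O+:4][O-:3].CCCC1([SH:1])CC1>>CCCC1([S:1][C:6](C)(C)[O:4][OH:3])CC1`. The step drawn here, read from left to right, is an addition of the S-H bond of a single thiol molecule across a carbonyl oxide, computed in the gas phase. The ring of the thiol has three carbons. On the left, the carbonyl oxide is a chain of C6, O4 and O3: C6 is double-bonded to O4, O4 bears the formal positive charge, and O3, the terminal oxygen, bears the formal negative charge. H1 is the one hydrogen on S1. On the right stands one neutral molecule, `CCCC1([S:1][C:6](C)(C)[O:4][OH:3])CC1`. The new bond C6-S1 joins the sulfur of the thiol to the carbon of the carbonyl oxide. The new bond O3-H1 forms at the terminal oxygen, and S1-H1 breaks: H1 passes from S1 to O3. C6-O4 drops to a single bond, and both formal charges are gone. In the product, C6 carries four single bonds: to the two methyl groups, to S1 and to O4. S1 bridges C6 and the ring carbon, and O4 links C6 to O3, which ends the chain with the former H1. Both levels are run on one set of geometries, from B3LYP-D3(BJ)/def2-SVP; a reaction energy is the difference between the separate, relaxed molecules of the two sides; electronic energies in the gas phase are used throughout. From M06-2X/def2-TZVP to ωB97M-V/def2-TZVP this step's reaction energy goes from -43.8 kcal/mol to -42.7 kcal/mol; that is a shift of +1.1 kcal/mol. For this class (92 counted steps), the shift has a median of +0.9 kcal/mol, eight of ten from +0.7 kcal/mol to +1.2 kcal/mol; this step is among those counted and lies inside that span. With a further step of this class in hand, the class's rule gives that step's reaction energy at ωB97M-V/def2-TZVP as the one at M06-2X/def2-TZVP plus 0.9 kcal/mol; 0.3 kcal/mol is the margin, as far as that span reaches from the median; the margin is on the shift between the two levels alone, not on how accurate either level is. For this step the rule yields -43.8 kcal/mol plus 0.9 kcal/mol, that is -42.9 kcal/mol; at ωB97M-V/def2-TZVP the calculation gives -42.7 kcal/mol; the two values lie 0.2 kcal/mol apart, inside the margin; taken over unchanged, the value at M06-2X/def2-TZVP would lie 1.1 kcal/mol from the one at ωB97M-V/def2-TZVP.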